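What can be read off the drawing, before anything is computed? In `[CH2:3]=[NH+:4][CH2-:8].C[CH:7]=[CH2:5]>>C[C@H:7]1[CH2:8][NH:4][CH2:3][CH2:5]1` the dipole `[CH2:3]=[NH+:4][CH2-:8]` meets the alkene `C[CH:7]=[CH2:5]`. In the second member the dipole stays as it was and the alkene is `CC(=O)O[CH:7]=[CH2:5]`. C3 and C8 are the two ends of the dipole, with N4 between them, and C3 is drawn doubly bonded to N4. C5 is a bare methylene end in both alkenes. C7 carries the group that varies: methyl in one member, acetoxy in the other. That group stands directly on an atom that gains a bond. Two bonds form, C3-C5 and C8-C7, while C3-N4 drops to a single bond and C5-C7 drops to a single bond.

What should this swap do, judged from the structures alone? The forecaster mistook C3 for a strongly electrophilic iminium end, though this dipole is electron-rich and nucleophilic with equivalent ends, and so reasoned that the alkene would act largely as the nucleophile. On that premise, it expected positive character to develop at C7 in the transition state. It thought a methyl group would stabilize that charge only weakly. The forecaster judged that an oxygen lone pair directly on C7 could delocalize it in the acetoxy member. The forecaster concluded that the acetoxy member would have the lower barrier, and it expected a gap of definite size.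

The setting, unless another is named: electronic energy, ωB97M-V/def2-TZVP//B3LYP-D3(BJ)/def2-SVP, the gas phase, with a barrier measured from the separated molecules. On the direction of the effect, the blind forecast that the acetoxy member would have the lower barrier holds: the barrier in electronic energy above the separated molecules at ωB97M-V/def2-TZVP//B3LYP-D3(BJ)/def2-SVP in the gas phase for the acetoxy member, -0.4 kcal/mol, is lower than that for the methyl member, 1.5 kcal/mol. As for its size, the blind forecast of 3.0 kcal/mol for the gap by which the acetoxy member would lie below the other, both barriers taken in electronic energy above the separated molecules at ωB97M-V/def2-TZVP//B3LYP-D3(BJ)/def2-SVP in the gas phase, came out 1.1 kcal/mol too large, which counts as a hit. Read from one member to the other, the barrier in electronic energy above the separated molecules at ωB97M-V/def2-TZVP//B3LYP-D3(BJ)/def2-SVP in the gas phase of the acetoxy member lies 1.9 kcal/mol below that of the methyl member.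

Each barrier is one number; what the atoms do at the saddle point is a separate question. Bonds and charges come next: the charges are IAO charges and the bond orders are of Wiberg's kind, in the IAO basis, at B3LYP-D3(BJ)/def2-SVP. The bond that reaches the changed atom is C8-C7, and its partner at the other end of the alkene is C3-C5. How do the two stand in each member? C3-C5 and C8-C7 are about equally far along at the transition state of the methyl member. For the other partner, at the transition state of the acetoxy member, C3-C5 and C8-C7 are about equally far along. And where on the path does each saddle point sit? The transition state is early in both members.

What about the remaining atoms and the progress of each bond, set side by side? The two members are about the same in the share of its change in bond order that C3-C5 has made, the share of its change in bond order that C8-C7 has made, the charge on C3, the charge on C8 and the charge on C5, all at the transition state. Next comes C7, the atom that carries the group: what charge sits on it? The charge on C7 at the transition state of the methyl member, -0.15 e, is more negative than that at the transition state of the acetoxy member, 0.01 e.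

A sceptic still has to ask where each member ends. The reaction energy in electronic energy between the separate, relaxed molecules of the two sides at ωB97M-V/def2-TZVP//B3LYP-D3(BJ)/def2-SVP in the gas phase for the acetoxy member, -75.3 kcal/mol, is lower than that for the methyl member, -72.0 kcal/mol. And what do the barriers look like at the level that supplied the geometries? The barrier in electronic energy above the separated molecules at B3LYP-D3(BJ)/def2-SVP in the gas phase for the methyl member, -0.7 kcal/mol, is higher than that for the acetoxy member, -2.8 kcal/mol.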